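Here is the problem as it is set. Take the rearrangement `[H]/N=[CH:6]\[NH:1][N:7]=[C:8](N)N>>[H]/N=[CH:6]\[N:7]1[C:8](N)(N)[NH:1]1`. You are asked how high the barrier is, and what the three distances N1-C8, C6-N7 and N1-C6 are at the transition state. For the convention, energies are given in electronic energy at B3LYP-D3/TZVP in the gas phase, unless something else is named, and a barrier is counted from the reactant as the data set optimised it on its own. The energies are the RGD1 data set's own, at B3LYP-D3/TZVP; the set assigned the saddle point to this reaction with a trained classifier and reports no path followed from it at a DFT level; bond orders and charges are ours, at B3LYP-D3(BJ)/def2-SVP on the data set's geometries.

Now the solution, and you begin with the drawings. What does the reactant look like? It is an open chain: C6 carries an imine nitrogen and is bonded to N1, N1 is bonded to N7, and N7 is double-bonded to C8, which bears two amino groups. What does the product look like? N1, N7 and C8 make a ring of three atoms, and C6 now hangs on N7. So you can list the changes. N1-C8 forms. C6-N7 forms. N1-C6 breaks. The double bond C8-N7 drops to a single bond. The reacting atoms N1, C6, N7 and C8 form a ring of four atoms at the saddle point.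

How high should the climb be? The forecaster reasoned that a carbon group shifting between two neighbouring nitrogens would be bridged between both, and it thought that such a shift would have no orbital help. It reasoned further that the small ring would already cost energy and that the delocalisation of the chain would be given up. The amino groups on the ring carbon were expected to soften this but could not make up for it. On the geometry, the forecaster pictured the breaking bond as stretched beyond a normal single bond. The ring-closing bond should be somewhat tighter than that, since the forecaster held that ring closure would be the further advanced of the two events.

Now the energies. The calculation gives a barrier of 85.3 kcal/mol in electronic energy at B3LYP-D3/TZVP in the gas phase (above the reactant as the data set optimised it on its own). On the height of the climb, the blind forecast of 55.0 kcal/mol for the barrier in electronic energy at B3LYP-D3/TZVP in the gas phase (above the reactant as the data set optimised it on its own) came out 30.3 kcal/mol too low. What about the product side? The calculation gives a reaction energy of 34.9 kcal/mol in electronic energy at B3LYP-D3/TZVP in the gas phase (between the molecules of the two sides, each as the data set optimised it on its own). For the way back it gives a 50.4 kcal/mol reverse barrier in electronic energy at B3LYP-D3/TZVP in the gas phase (above the product as the data set optimised it on its own).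

Next the geometry. The calculation puts the three distances at 1.51 Å for N1-C8 and 1.73 Å for C6-N7 and 1.58 Å for N1-C6 at the transition state. On the ring-closing bond, the forecast of 1.95 Å for N1-C8 came out 0.44 Å too long. On the breaking bond, the forecast of 2.05 Å for N1-C6 came out 0.47 Å too long.

How far has each bond come? A word on the measures: the bond orders are of Wiberg's kind, in the IAO basis and the charges are IAO charges, at B3LYP-D3(BJ)/def2-SVP on the data set's geometries. On the ring closure, N1-C8 has made 87% of its change in bond order at the transition state. On the shift of C6, C6-N7 has made 46% of its change in bond order, and N1-C6 has made 43% of its change in bond order. You can set the closure beside the shift: N1-C8 is further along than C6-N7 at the transition state, and C6-N7 and N1-C6 are about equally far along at the transition state. And the former double bond? The calculation shows C8-N7 with a bond order of 1.01 at the transition state. Where does that place the saddle point? On the whole, the three forming and breaking bonds have made 59% of their change in bond order on average, and the saddle point is central.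

The answer: a barrier of 85.3 kcal/mol in electronic energy at B3LYP-D3/TZVP in the gas phase (above the reactant as the data set optimised it on its own); N1-C8 at 1.51 Å and C6-N7 at 1.73 Å and N1-C6 at 1.58 Å at the transition state.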